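`[CH:5]#[N+:3][NH-:1].Brc1ccc([C:7]#[CH:4])cc1>>Brc1ccc(-[c:7]2[nH:1][n:3][cH:5][cH:4]2)cc1`

`[CH:5]#[N+:3][NH-:1].Fc1c(F)c(F)c([C:7]#[CH:4])c(F)c1F>>Fc1c(F)c(F)c(-[c:7]2[nH:1][n:3][cH:5][cH:4]2)c(F)c1F`

The two reactions shown share their class: either one, taken from left to right as drawn, is a 1,3-dipolar cycloaddition of a nitrile imine to an alkyne.

The 4-bromophenyl member and the pentafluorophenyl member have the same partner on the left-hand side, the nitrile imine `[CH:5]#[N+:3][NH-:1]`: C5 carries one hydrogen and is triple-bonded to N3, which bears a formal positive charge, and N3 is bonded to N1, which bears a hydrogen and a formal negative charge. The other partner in each member is a terminal alkyne, with a triple bond C4-C7, a hydrogen on C4 and an aryl group on C7: `Brc1ccc([C:7]#[CH:4])cc1` in the 4-bromophenyl member, `Fc1c(F)c(F)c([C:7]#[CH:4])c(F)c1F` in the pentafluorophenyl member. On the right-hand side of each reaction stands one neutral molecule, `Brc1ccc(-[c:7]2[nH:1][n:3][cH:5][cH:4]2)cc1` and `Fc1c(F)c(F)c(-[c:7]2[nH:1][n:3][cH:5][cH:4]2)c(F)c1F` respectively, built on a five-membered ring in the sequence N1, N3, C5, C4, C7. Two bonds are new in both members: C5-C4 and N1-C7. The triple bonds C5-N3 and C4-C7 are gone; each of these atom pairs is joined by a ring bond. The formal charges on N3 and N1 are gone as well. The one group that differs is the aryl group. It is 4-bromophenyl in one member, with a bromine atom on the ring carbon opposite its link to C7, and pentafluorophenyl in the other, with fluorine on all five remaining ring carbons. On both sides of each reaction this group stands on C7, an atom whose bonds change: on the left at the end of the triple bond, on the right in the ring between C4 and N1.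

Right-hand side less left-hand side, taken between the separate, relaxed molecules of the two sides: that is either member's reaction energy; the four reaction energies are electronic energies, computed at B3LYP-D3(BJ)/def2-SVP; the same structures, those optimised in the gas phase, are used in both media; reaction energies are ranked with their signs, the more negative being the lower, and not ranked at 1.0 kcal/mol or less apart.

Taken in the gas phase, the reaction energy is -110.3 kcal/mol in the 4-bromophenyl member's case and -112.6 kcal/mol in the pentafluorophenyl member's; the two differ by 2.3 kcal/mol, with the pentafluorophenyl member the lower.

The 4-bromophenyl member's reaction energy in a conductor-like polarizable continuum model of toluene amounts to -109.7 kcal/mol, the pentafluorophenyl member's to -111.1 kcal/mol; the two differ by 1.4 kcal/mol, with the pentafluorophenyl member the lower.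

The difference, the pentafluorophenyl member's reaction energy less the 4-bromophenyl member's, is what a formal exchange would cost or give: the pentafluorophenyl member's reaction forwards together with the 4-bromophenyl member's backwards.

From the gas phase to the conductor-like model of toluene, +0.6 kcal/mol is the shift of the 4-bromophenyl member's reaction energy and +1.5 kcal/mol that of the pentafluorophenyl member's; that takes the difference from -2.3 kcal/mol to -1.4 kcal/mol: a change of 0.9 kcal/mol.

In this class, where 190 pairs of 199 reactions are counted, this change of medium shifts a reaction energy by 0.8 kcal/mol and the difference within a pair by 0.3 kcal/mol, median sizes; in eight pairs out of ten the difference changes by at most 0.7 kcal/mol; ranking is possible in the gas phase for 136 pairs: in the conductor-like model of toluene the ranking comes out the same in 126, opposite in none, too close to call in 10; this pair is one of the pairs counted for the class.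

For one more pair from the class, carry the difference in the gas phase over unchanged; eight times out of ten the difference in the conductor-like model of toluene lies within 0.7 kcal/mol of that; in 126 of the 136 ranked pairs the lower member stays the same; for a single reaction energy the median shift is 0.8 kcal/mol: at least twice a difference's 0.3 kcal/mol; what is measured is the change of medium, not the error of the continuum model.

For this pair the rule is off by 0.9 kcal/mol, a miss outside the 0.7 kcal/mol that covers eight pairs in ten; in the gas phase as in the conductor-like model of toluene, the lower reaction energy belongs to the pentafluorophenyl member.

How often such an estimate holds was counted on some computed cases of the class; for further cases it may hold less often.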